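Both reactions are drawn alike: `C[C:2](C)=[C:5]=O.c1csc([C:6]#[CH:4])c1>>C[C:2]1(C)[C:5](=O)[C:6](c2cccs2)=[CH:4]1`. The ketene `C[C:2](C)=[C:5]=O` carries two methyl groups on C2, and C5 is its carbonyl carbon. The partner is a terminal alkyne, with hydrogen on C4 and the varied group on C6: a 2-thienyl ring in `[CH:4]#[C:6]c1cccs1`, a trimethylsilyl group in `[CH:4]#[C:6][Si](C)(C)C`. C5-C6 forms and C2-C4 forms, so the varied group sits directly on an atom that gains a bond. The ring closed in each product has four atoms.

From these structures the forecaster pictured the alkyne as a nucleophile attacking C5 through C6. A 2-thienyl ring in conjugation with the triple bond should raise the alkyne's occupied orbital, and that should tighten its interaction with the empty orbital at C5. The ring should also spread the charge developing over C4 and C6. The trimethylsilyl group was thought to be only a weak donor, and it was expected to do little for that orbital. The forecaster concluded that the 2-thienyl member would have the lower barrier and that a definite gap would separate the two.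

What follows is electronic energy at ωB97M-V/def2-TZVP on geometries from B3LYP-D3(BJ)/def2-SVP in the gas phase wherever nothing else is named, with each barrier counted from the separated molecules. The blind forecast that the 2-thienyl member would have the lower barrier does not hold: the barrier in electronic energy above the separated molecules at ωB97M-V/def2-TZVP//B3LYP-D3(BJ)/def2-SVP in the gas phase for the trimethylsilyl member, 27.8 kcal/mol, is lower than that for the 2-thienyl member, 29.1 kcal/mol. On the margin, the blind forecast of 3.0 kcal/mol for the gap by which the 2-thienyl member would lie below the other, both barriers taken in electronic energy above the separated molecules at ωB97M-V/def2-TZVP//B3LYP-D3(BJ)/def2-SVP in the gas phase, came out 4.3 kcal/mol too large. Stated from one member to the other, the barrier in electronic energy above the separated molecules at ωB97M-V/def2-TZVP//B3LYP-D3(BJ)/def2-SVP in the gas phase of the trimethylsilyl member lies 1.3 kcal/mol below that of the 2-thienyl member.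

The two transition states can now be read bond by bond, and bond orders are Wiberg bond orders in the IAO basis and charges are IAO charges, at B3LYP-D3(BJ)/def2-SVP. The varied group stands on C6. The bond to ask about next is C5-C6. C5-C6 at the transition state of the trimethylsilyl member, 1.67 Å, is shorter than that bond at the transition state of the 2-thienyl member, 1.74 Å. The other new bond joins C2 to C4, the atom that carries hydrogen. C2-C4 at the transition state of the 2-thienyl member, 2.72 Å, is longer than that bond at the transition state of the trimethylsilyl member, 2.59 Å. Within each member the two bonds can be set against each other: at the transition state of the 2-thienyl member, C5-C6 is further along than C2-C4, and C5-C6 is further along than C2-C4 at the transition state of the trimethylsilyl member. As for position along the path, the transition state of the 2-thienyl member is early, whereas the transition state of the trimethylsilyl member is central.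

On the atom that bears the group, the charge on C6 at the transition state of the 2-thienyl member, 0.01 e, is more positive than that at the transition state of the trimethylsilyl member, -0.28 e. Its neighbour in the former triple bond comes next: the charge on C4 at the transition state of the 2-thienyl member, -0.13 e, is more negative than that at the transition state of the trimethylsilyl member, -0.10 e. For the ketene carbons, the two members are about the same in the charge on C2 and the charge on C5, all at the transition state.

The step ends at `CC1(C)C=C(c2cccs2)C1=O` and `CC1(C)C=C([Si](C)(C)C)C1=O`, and there the reaction energy in electronic energy between the separate, relaxed molecules of the two sides at ωB97M-V/def2-TZVP//B3LYP-D3(BJ)/def2-SVP in the gas phase for the trimethylsilyl member, -36.9 kcal/mol, is higher than that for the 2-thienyl member, -45.5 kcal/mol. Beside these energies stand the barriers from the geometry calculations, where the barrier in electronic energy above the separated molecules at B3LYP-D3(BJ)/def2-SVP in the gas phase for the 2-thienyl member, 22.9 kcal/mol, is higher than that for the trimethylsilyl member, 20.8 kcal/mol.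

And the bond lengths at the transition state?

In this pair the lower barrier in electronic energy above the separated molecules at ωB97M-V/def2-TZVP//B3LYP-D3(BJ)/def2-SVP in the gas phase goes with the shorter C2-C4 distance at the transition state.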